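You asked how the ketone on this epoxide amide takes its hydrogen from the iron dihydride pincer complex, and the whole story sits in this drawing: `CCCCCC[C:4]([C@H]1O[C@H]1C(N)=O)=[O:6].[FeH2:8]<-1<-2(<-[C-]#[O+])<-[NH:7](CC[P:5]2(C(C)C)C(C)C)CC[P]1(C(C)C)C(C)C>>CCCCCC[C@H:4]([C@H]1O[C@H]1C(N)=O)[O-:6].[FeH+:8]<-1<-2(<-[P:5](CC[NH:7]2CC[P]1(C(C)C)C(C)C)(C(C)C)C(C)C)<-[C-]#[O+]`
Start at the free end of the hexyl chain and follow it to C4, the carbonyl carbon, which carries O6 by a double bond. The other side of C4 holds the epoxide ring, and that ring bears a primary amide. Now cross to the second molecule, where Fe8 holds both H8a and H8b, and N7 carries H7. In the starting complex Fe8 holds carbon monoxide and an amine pincer with two diisopropylphosphino arms. P5 sits in one of those arms. The step is the shift of a hydride from a pincer complex of iron to a carbonyl group, as far as the ion pair. As the drawing has it, C4-H8b forms while Fe8-H8b breaks. A neural network potential named OrbMol v2 provided the geometries and energies. All three points were computed with paired spins, as a singlet.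

The drawing leaves three questions open. Where does H8b stand between C4 and Fe8 on the way across? Which partner does O6 find as it takes up negative charge? Does H8b lose all contact with Fe8 at the end?

Begin with the first minimum. At the start the two drawn molecules form one complex. No bond lengths are given for the start and the end, as too few were checked. The middle point answers the first question. C4-H8b stands at 1.68 Å at the saddle point, and Fe8-H8b is 1.69 Å at the saddle point. O6···H7 reads 1.79 Å in the transition structure, and at the saddle point N7-H7 comes to 1.03 Å. O6-C4 is 1.25 Å in the transition structure. Fe8-H8a is 1.52 Å at the saddle point. Fe8-N7 is 2.07 Å at the transition state, and Fe8-P5 is 2.22 Å at the saddle. The last point answers the other two. The step ends at an ion pair, in which O6 is held by H7 on N7. At the end H8b still bridges to Fe8, a contact that is not drawn.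

Now the energies. OrbMol v2 was fitted to ωB97M-V/def2-TZVPD; a small network taught at this level on like steps corrected its electronic energies. Zero-point energy is not part of the electronic energies, while a hydrogen moves in this step. The zero is the first minimum, with gas-phase electronic energy. The step has an activation barrier of 5.9 kcal/mol. The start is one located arrangement of the partners, in one conformer, which need not be the lowest. Counted from the start, the final form is 1.4 kcal/mol lower, and the second minimum has 7.3 kcal/mol for the reverse step. This is one step of the cycle, from a complex treated as formed.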